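Look first at the ring in which the bonds change, six reacting atoms at the saddle point of this reaction: `Br[c:8]1o[cH:9][cH:3][cH:2]1.FC(F)C[CH:6]=[O:4]>>FC(F)C[C@H:6]1[C@@H:9]2O[C@@:8](Br)([CH:2]=[CH:3]2)[O:4]1`. Which atoms are they? C9, C3, C2 and C8 are the four carbons of the ring in `Br[c:8]1[cH:2][cH:3][cH:9]o1`, and C6 and O4 are the carbon and the oxygen of the aldehyde group in `O=CCC(F)F`. C8 carries the bromine, and C9 is the other carbon joined to the ring oxygen.

What must change on the way to `FC(F)C[C@@H:6]1[O:4][C@:8]2(Br)[CH:2]=[CH:3][C@H:9]1O2`? Two bonds form, C9-C6 and C8-O4. C9-C3 drops to a single bond, C2-C8 drops to a single bond, C3-C2 rises to a double bond and C6-O4 drops to a single bond. You can also read off what stays: the ring oxygen remains joined to C8 and C9, C8 keeps its bromine, and C6 keeps its side chain with the two fluorines. The step drawn here, read from left to right, is a hetero-Diels-Alder reaction of a diene with a heterodienophile. The saddle point here is endo.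

Where was it found? The saddle point and the minima on both sides were optimised at B3LYP-D3(BJ)/def2-SVP, in gas phase. Every other level in this case is a single point on those geometries. That leaves you two open questions. How far does the barrier differ from level to level? And what sign does the reaction energy carry at each level?

Throughout, energies are given in electronic energy at B3LYP-D3(BJ)/def2-SVP in the gas phase and a barrier is counted from the separated molecules, unless something else is named. Start with the level that keeps the basis set. From B3LYP-D3(BJ)/def2-SVP to B3LYP/def2-SVP//B3LYP-D3(BJ)/def2-SVP the barrier, counted from the separated molecules, rises by 7.4 kcal/mol; both barriers are in electronic energy in the gas phase. Now take the level with another functional and another basis set. From B3LYP-D3(BJ)/def2-SVP to PBE0-D3(BJ)/def2-TZVP//B3LYP-D3(BJ)/def2-SVP the barrier, counted from the separated molecules, moves by 0.2 kcal/mol: the two values count as about the same; both barriers are in electronic energy in the gas phase.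

What are the barriers themselves? The reference is a 21.4 kcal/mol barrier at B3LYP-D3(BJ)/def2-SVP in the gas phase, in electronic energy, above the separated molecules. Next comes a 28.8 kcal/mol barrier at B3LYP/def2-SVP//B3LYP-D3(BJ)/def2-SVP in the gas phase, in electronic energy, above the separated molecules. The third value is a 21.2 kcal/mol barrier at PBE0-D3(BJ)/def2-TZVP//B3LYP-D3(BJ)/def2-SVP in the gas phase, in electronic energy, above the separated molecules.

Now turn to the two ends of the path, product against reactants, and keep the same order of levels. The calculation places the step at a reaction energy of 2.1 kcal/mol at B3LYP-D3(BJ)/def2-SVP in the gas phase, in electronic energy, between the separate, relaxed molecules of the two sides. Next comes a reaction energy of 9.4 kcal/mol at B3LYP/def2-SVP//B3LYP-D3(BJ)/def2-SVP in the gas phase, in electronic energy, between the separate, relaxed molecules of the two sides. The third value is a reaction energy of -2.0 kcal/mol at PBE0-D3(BJ)/def2-TZVP//B3LYP-D3(BJ)/def2-SVP in the gas phase, in electronic energy, between the separate, relaxed molecules of the two sides.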